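Two bonds have to be made in `COC[N:8]=[N+:9]=[N-:5].CC/[CH:7]=[CH:2]/C>>CC[C@H:7]1[N:8](COC)[N:9]=[N:5][C@@H:2]1C`: N8-C7 forms and N5-C2 forms. Nothing as drawn has to break outright, yet C7-C2 drops to a single bond and N8-N9 drops to a single bond. What else can be read from the drawing? N8 carries the methoxymethyl group, C7 the ethyl group and C2 the methyl group. The product `CC[C@@H:7]1[C@@H:2](C)[N:5]=[N:9][N:8]1COC` holds a ring of five atoms, running C7, N8, N9, N5, C2. The step drawn here, read from left to right, is a 1,3-dipolar cycloaddition of an azide to an alkene.

What has to be known about the path between those two ends? There is a saddle point on it, and at the saddle point the reacting atoms form a ring of five atoms. That structure and the minima on both sides were optimised at B3LYP-D3(BJ)/def2-SVP, and every other level here is a single point on those same structures. A sceptic wants two things settled. How high is that saddle point? And how much of the answer belongs to the level that delivers it? Unless the sentence names something else, read every energy as electronic energy at B3LYP-D3(BJ)/def2-SVP in the gas phase and every barrier as measured from the separated molecules.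

Take the other levels by name, one functional after another and, inside a functional, one basis set after another. What happens under the name closest to the reference?

With B3LYP-D3(BJ)/def2-SVP as the reference, B3LYP/def2-SVP//B3LYP-D3(BJ)/def2-SVP gives a barrier, counted from the separated molecules, that is 8.2 kcal/mol higher, in electronic energy in the gas phase.

Keep the basis set and change the functional: what then?

With B3LYP-D3(BJ)/def2-SVP as the reference, PBE0-D3(BJ)/def2-SVP//B3LYP-D3(BJ)/def2-SVP moves the barrier, counted from the separated molecules, by no more than 0.4 kcal/mol, in electronic energy in the gas phase: the two values count as about the same.

A third functional on that basis set is the next thing to test.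

With B3LYP-D3(BJ)/def2-SVP as the reference, ωB97X-D/def2-SVP//B3LYP-D3(BJ)/def2-SVP gives a barrier, counted from the separated molecules, that is 4.4 kcal/mol higher, in electronic energy in the gas phase.

What does a second basis set do under that functional?

With B3LYP-D3(BJ)/def2-SVP as the reference, ωB97X-D/def2-TZVP//B3LYP-D3(BJ)/def2-SVP gives a barrier, counted from the separated molecules, that is 9.0 kcal/mol higher, in electronic energy in the gas phase.

One level remains, with a functional and a basis set of its own.

With B3LYP-D3(BJ)/def2-SVP as the reference, M06-2X/6-311+G(d,p)//B3LYP-D3(BJ)/def2-SVP gives a barrier, counted from the separated molecules, that is 6.2 kcal/mol higher, in electronic energy in the gas phase.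

Only now come the barriers themselves, in the same order of levels. How high does each calculation place the saddle point? The optimisation's own level yields a barrier of 13.5 kcal/mol in electronic energy above the separated molecules at B3LYP-D3(BJ)/def2-SVP in the gas phase. Next stands a barrier of 21.7 kcal/mol in electronic energy above the separated molecules at B3LYP/def2-SVP//B3LYP-D3(BJ)/def2-SVP in the gas phase. The following functional brings a barrier of 13.9 kcal/mol in electronic energy above the separated molecules at PBE0-D3(BJ)/def2-SVP//B3LYP-D3(BJ)/def2-SVP in the gas phase. The third functional gives a barrier of 17.9 kcal/mol in electronic energy above the separated molecules at ωB97X-D/def2-SVP//B3LYP-D3(BJ)/def2-SVP in the gas phase. Its second basis set gives a barrier of 22.5 kcal/mol in electronic energy above the separated molecules at ωB97X-D/def2-TZVP//B3LYP-D3(BJ)/def2-SVP in the gas phase. The remaining level gives a barrier of 19.7 kcal/mol in electronic energy above the separated molecules at M06-2X/6-311+G(d,p)//B3LYP-D3(BJ)/def2-SVP in the gas phase.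

Now the two ends of the path. What separates the product from the reactants, level by level, in that same order? The optimisation's own level yields a reaction energy that comes to -31.7 kcal/mol in electronic energy between the separate, relaxed molecules of the two sides at B3LYP-D3(BJ)/def2-SVP in the gas phase. Next stands a reaction energy that comes to -23.5 kcal/mol in electronic energy between the separate, relaxed molecules of the two sides at B3LYP/def2-SVP//B3LYP-D3(BJ)/def2-SVP in the gas phase. The following functional brings a reaction energy that comes to -39.1 kcal/mol in electronic energy between the separate, relaxed molecules of the two sides at PBE0-D3(BJ)/def2-SVP//B3LYP-D3(BJ)/def2-SVP in the gas phase. The third functional gives a reaction energy that comes to -38.9 kcal/mol in electronic energy between the separate, relaxed molecules of the two sides at ωB97X-D/def2-SVP//B3LYP-D3(BJ)/def2-SVP in the gas phase. Its second basis set gives a reaction energy that comes to -32.1 kcal/mol in electronic energy between the separate, relaxed molecules of the two sides at ωB97X-D/def2-TZVP//B3LYP-D3(BJ)/def2-SVP in the gas phase. The remaining level gives a reaction energy that comes to -35.5 kcal/mol in electronic energy between the separate, relaxed molecules of the two sides at M06-2X/6-311+G(d,p)//B3LYP-D3(BJ)/def2-SVP in the gas phase.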